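Question: which bonds change in the step `[H]/[N:5]=[CH:4]\OC.C[CH2:3][OH:7]>>CO[CH:4]([NH:5][CH2:3]C)[OH:7]`, and how is its barrier corrected? The bonds change in a ring of four atoms at the saddle point, where carbon alternates with a heteroatom: C3, N5, C4, O7. A carbon-nitrogen bond forms, a carbon-oxygen bond forms, a carbon-oxygen bond breaks and a carbon-nitrogen double bond becomes a single bond: this pattern the step shares with the other members of its class, steps that start from two molecules, all from a public data set, all recomputed at one level. Membership goes by the changing bonds and by which of them share an atom, not by what else the molecules bear; the largest member has 10 non-hydrogen atoms. The two molecules are methyl formimidate and ethanol, and neither bears a formal charge or holds a ring. In methyl formimidate, C4 carries one hydrogen and a methoxy group and is doubly bonded to N5, which carries one hydrogen. In ethanol, the methylene carbon C3 carries a methyl group and two hydrogens and is singly bonded to the hydroxyl oxygen O7, which carries one hydrogen. The C3-O7 bond breaks, and ethanol's ethyl and hydroxyl groups part company. C3-N5 forms, joining the ethyl group to the nitrogen. O7-C4 forms, joining the hydroxyl group to the carbon of the former double bond, and C4-N5 drops to a single bond. The product is one open-chain molecule in which C4 bears four different substituents: a hydrogen, the methoxy group, the new hydroxyl group and the new ethylamino group, whose nitrogen N5 now bears C3. It is drawn with no configuration at C4. One level throughout, B3LYP-D3(BJ)/def2-SVP, geometries and harmonic frequencies included; 298.15 K, ideal gases at 1 atm each; in this class two molecules meet at the saddle point; each barrier is taken from the separated molecules. Three terms lead from the electronic barrier to the free energy of activation: zero-point energy, thermal enthalpy, and minus the temperature times the entropy, each as a change. For this step the calculation gives 74.1 kcal/mol in electronic energy and 84.8 kcal/mol in free energy: its correction is +10.7 kcal/mol. Taken alone the entropy term amounts to +11.8 kcal/mol; joining two freely moving molecules into one unit at the saddle point trades translation and rotation for vibration. 65 steps of the class are counted: their median correction is +12.3 kcal/mol, and four of five run from +10.7 kcal/mol to +14.0 kcal/mol; this step's correction lies at the lower end of that range. For a further step of the class: its electronic barrier plus 12.3 kcal/mol, margin 1.7 kcal/mol: enough in at least four of five counted steps. 74.1 kcal/mol plus 12.3 kcal/mol makes 86.4 kcal/mol; computed: 84.8 kcal/mol; the gap, 1.6 kcal/mol, lies inside the margin.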